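`C=[C:4](C)[CH2:9][CH2:3][CH:5]=O`

A: The bonds, by label. C4-C5 forms. C9-C4 breaks, and C3-C5 breaks. The reactant is `C=[C:4](C)[CH2:9][CH2:3][CH:5]=O`, and what leaves it is `[CH2:3]=[CH2:9]` beside `C=[C:4](C)[CH:5]=O`.

B: Let me read the chain. C4 is the alkene carbon that carries the methyl group. It is joined to the methylene C9, C9 to the methylene C3, and C3 to the aldehyde carbon C5. The two methylene carbons are cut out of the middle, and the ends they used to link are joined to each other.

A: Yes. The link between C9 and C3 is drawn single in the reactant and double in the ethene. The reacting atoms C4, C9, C3 and C5 form a ring of four atoms at the transition state.

B: Then my questions. Where do the atoms stand at the start of the stretch in which the bonds change? How high is the barrier? Where on that stretch does the transition state lie? And in what order do the new bond and the bond from C3 to the aldehyde carbon change?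

A: Two conventions come in here. On energies, unless something else is named, an energy here is an electronic energy at B3LYP-D3(BJ)/def2-SVP in the gas phase, and a barrier is counted from the minimum at the reactant end of the path. On bonding, the bond orders are of Wiberg's kind, in the IAO basis.

B: Good. Start at the reactant end, and look at the distance between the two carbons that are to be joined, beside the two bonds that hold the ethene unit in the chain.

A: In the computed path, 2% into the stretch of the path in which the bonds change, the electronic energy at B3LYP-D3(BJ)/def2-SVP in the gas phase stands at 32.2 kcal/mol above the minimum at the reactant end of the path; C4-C5 is 2.18 Å long (bond order 0.08), C9-C4 is 1.60 Å long (0.96), C3-C5 is 1.52 Å long (0.97).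

B: Next the top. How high is it?

A: The saddle point of the four-membered ring brings a barrier of 86.0 kcal/mol in electronic energy above the minimum at the reactant end of the path at B3LYP-D3(BJ)/def2-SVP in the gas phase. A single-point energy on the same geometry comes out as a barrier of 88.6 kcal/mol in electronic energy above the minimum at the reactant end of the path at ωB97M-V/def2-TZVP//B3LYP-D3(BJ)/def2-SVP in the gas phase.

B: And where on the stretch does it stand?

A: By the calculation, the transition state lies at 47% of the stretch of the path in which the bonds change.

B: Now the sequence. Which of the two moves ahead, the new bond or the one at the aldehyde carbon?

A: As for these two, along the path C4-C5 changes before C3-C5.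

B: Does that show at the saddle point itself?

A: There, at the transition state, C3-C5 is less advanced than C4-C5.

B: Then go to the product end. What is left to look at is the new bond of the enal, and the two gaps between it and the departing ethene.

A: Close to the end of the stretch, 96% into the stretch of the path in which the bonds change, the electronic energy at B3LYP-D3(BJ)/def2-SVP in the gas phase stands at 44.0 kcal/mol above the minimum at the reactant end of the path; C4-C5 is 1.51 Å long (bond order 0.97), C9-C4 is 2.44 Å long (0.05), C3-C5 is 2.30 Å long (0.08).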